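`CCO[C@H:5](C)[CH2:3][N+:1](C)(C)[O-:9]`

H5-O9 has to form, while H5-C5 and C3-N1 have to break, and C5-C3 rises to a double bond. All of that happens in `CCO[C@H:5](C)[CH2:3][N+:1](C)(C)[O-:9]>>CCO[C:5](C)=[CH2:3].C[N:1](C)[OH:9]`. The starting material, `CCO[C@H:5](C)[CH2:3][N+:1](C)(C)[O-:9]`, carries a positive charge on N1 and a negative charge on O9, and those two atoms are joined to each other. N1 also holds two methyl groups and the methylene carbon C3. C3 is joined to C5, which holds a methyl group, an ethoxy group and H5. So the oxygen on nitrogen takes H5 from C5, nitrogen parts from C3, and the molecule comes apart into `C=C(C)OCC` and `CN(C)O`.

When a colleague quotes the barrier for this step, which number is meant? How high is the saddle point in bare electronic energy? What becomes of that figure as vibrations, heat and the standard state come in? And from which point does the count begin?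

To put a figure on the climb, note that what follows is electronic energy at ωB97M-V/def2-TZVP on geometries from B3LYP-D3(BJ)/def2-SVP in the gas phase wherever nothing else is named, with each barrier counted from the reactant at its lowest located minimum. The saddle point of this elimination has a barrier in electronic energy above the reactant at its lowest located minimum at ωB97M-V/def2-TZVP//B3LYP-D3(BJ)/def2-SVP in the gas phase that comes to 32.6 kcal/mol.

Now I go through the other kinds of energy for that same saddle point, one at a time. Zero-point energy is the next entry, and going from electronic energy to electronic energy with zero-point energy at B3LYP-D3(BJ)/def2-SVP in the gas phase lowers the barrier, counted from the reactant at its lowest located minimum, by 5.0 kcal/mol. This leaves a barrier in electronic energy with zero-point energy above the reactant at its lowest located minimum at ωB97M-V/def2-TZVP//B3LYP-D3(BJ)/def2-SVP in the gas phase that comes to 27.6 kcal/mol. Enthalpy comes after that, with a barrier in enthalpy above the reactant at its lowest located minimum at ωB97M-V/def2-TZVP//B3LYP-D3(BJ)/def2-SVP in the gas phase that comes to 27.9 kcal/mol.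

Planning a reaction calls for the next entry, a barrier in free energy (harmonic, 1 atm) above the reactant at its lowest located minimum at ωB97M-V/def2-TZVP//B3LYP-D3(BJ)/def2-SVP in the gas phase that comes to 27.0 kcal/mol. Beside it stands a barrier in free energy (low modes after Grimme, 1 atm) above the reactant at its lowest located minimum at ωB97M-V/def2-TZVP//B3LYP-D3(BJ)/def2-SVP in the gas phase that comes to 27.2 kcal/mol.

The standard state of a free energy for dissolved species is the fixed reference concentration at which every species is counted. On that footing the harmonic treatment gives a barrier in free energy (harmonic, 1 M) above the reactant at its lowest located minimum at ωB97M-V/def2-TZVP//B3LYP-D3(BJ)/def2-SVP in the gas phase that comes to 27.0 kcal/mol. The treatment after Grimme gives a barrier in free energy (low modes after Grimme, 1 M) above the reactant at its lowest located minimum at ωB97M-V/def2-TZVP//B3LYP-D3(BJ)/def2-SVP in the gas phase that comes to 27.2 kcal/mol.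

One more choice remains, the starting point of the count. A single molecule enters this step, so the question of separated partners drops away. The reactant end of the path is itself a minimum, and it offers a zero of its own. Counted from there, the saddle point has a barrier in electronic energy above the minimum at the reactant end of the path at ωB97M-V/def2-TZVP//B3LYP-D3(BJ)/def2-SVP in the gas phase that comes to 32.6 kcal/mol.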